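A forecaster working from this step had the drawn structures and the list of changing bonds to go on. What it could not see was any length, bond order or energy from the calculation. The structures were these: `C[Si:8](C)(C)[C@H:5]1[CH:6]=[CH:4][CH:1]=[C:2]1c1ncco1>>C[Si:8](C)(C)[C@@:2]1(c2ncco2)[CH:5]=[CH:6][CH:4]=[CH:1]1`. The left-hand molecule has a five-membered carbon ring bearing an oxazole ring. Si8, with its three methyl groups, sits on C5, the ring carbon that also holds a hydrogen. C5 is joined to C6 and to C2, and C2 carries the oxazole ring. On the right, C2 holds both the silicon and the oxazole ring. Si8-C2 forms and Si8-C5 breaks. In the same step C5-C6 and C1-C4 rise to double bonds, while C2-C1 and C4-C6 drop to single bonds. As drawn, from left to right, this step is a [1,5]-sigmatropic shift of a silyl group around a cyclopentadiene ring.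

The forecaster pictured the silicon bridging C5 and C2 at the transition state. It reasoned that a large silicon atom with a long bond to carbon could reach two ring carbons at once. The forecaster expected the oxazole ring on C2 to help take up negative charge on the five-membered ring. That should bring the barrier under the one for the same ring without the oxazole. The forecaster argued that both partial bonds should be stretched past a normal single bond between silicon and carbon. The forecaster judged the two lengths to be close, with the bond to C2 a little the longer. The forecaster concluded that the transition state would be central.

Start with the bond that has to go. The calculation starts from Si8-C5 measuring 1.96 Å at the reactant end of the path and comes to Si8-C5 measuring 2.24 Å at the transition state. The forecast of 2.32 Å for Si8-C5 was 0.08 Å too long, which counts as a hit.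

The new bond comes next. In the optimised structures the finished bond is Si8-C2 measuring 1.99 Å at the product end of the path, and the saddle point has Si8-C2 measuring 2.25 Å at the transition state. The forecast of 2.40 Å for Si8-C2 was 0.15 Å too long, which counts as a hit. Set side by side, Si8-C2 at the transition state, 2.25 Å, and Si8-C5, 2.24 Å, are about the same.

How far has each bond moved by then? By bond order is meant the Wiberg bond order in the IAO basis, by charge the IAO charge, at B3LYP-D3(BJ)/def2-SVP. The two bonds to silicon show a bond order of 0.33 for Si8-C2 at the transition state and a bond order of 0.36 for Si8-C5. In the ring, the bonds that end up double show a bond order of 1.38 for C5-C6 and a bond order of 1.47 for C1-C4. The bonds that end up single show a bond order of 1.29 for C2-C1 and a bond order of 1.41 for C4-C6. The path has a single stage, and along the path Si8-C5 and Si8-C2 change together. Si8-C2 has made 48% of its change in bond order at the transition state, and Si8-C5 has made 54% of its change in bond order. On average the two forming and breaking bonds stand at 51% of their change in bond order. The blind forecast that the transition state would be central holds: the saddle point is central.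

That leaves the height of the climb. Unless something else is named, an energy here is an electronic energy at ωB97M-V/def2-TZVP on geometries from B3LYP-D3(BJ)/def2-SVP in the gas phase, and a barrier is counted from the minimum at the reactant end of the path. The two ends of the path are separated by a 4.2 kcal/mol reaction energy in electronic energy between the minima at the two ends of the path at ωB97M-V/def2-TZVP//B3LYP-D3(BJ)/def2-SVP in the gas phase.

Solvent is the next thing a chemist asks about. Going from the gas phase to the SMD (solvation model based on density) continuum model of toluene at B3LYP-D3(BJ)/def2-SVP, in electronic energy, moves the barrier, counted from the reactant at its lowest located minimum, by 0.0 kcal/mol, which counts as about the same. Going from the gas phase to the SMD (solvation model based on density) continuum model of acetonitrile at B3LYP-D3(BJ)/def2-SVP, in electronic energy, moves the barrier, counted from the reactant at its lowest located minimum, by 0.5 kcal/mol, which counts as about the same.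

Then the choice of method. In the calculation, keeping the structures of the saddle point and of the minima on both sides as B3LYP-D3(BJ)/def2-SVP gave them, the barrier in electronic energy above the minimum at the reactant end of the path in the gas phase is 16.8 kcal/mol at B3LYP-D3(BJ)/def2-SVP, 19.0 kcal/mol at B3LYP/6-31G(d), 14.5 kcal/mol at PBE0-D3(BJ)/def2-TZVP, 16.6 kcal/mol at ωB97X-D/6-311+G(d,p) and 14.0 kcal/mol at ωB97M-V/def2-TZVP. The blind forecast of 12.0 kcal/mol for the barrier in electronic energy above the minimum at the reactant end of the path at ωB97M-V/def2-TZVP//B3LYP-D3(BJ)/def2-SVP in the gas phase was 2.0 kcal/mol too low, which counts as a hit.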